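In `O=c1o[cH:8][cH:2][cH:1][cH:6]1`, C8 is bonded to the ring oxygen and C6 to the carbonyl carbon, and C2 and C1 lie between them. All four of these ring carbons carry one hydrogen each. The oxygen and the carbonyl carbon are joined to each other, so the six-membered ring closes through the ester group. The partner `N#Cc1cccc([CH:7]=[CH2:5])c1` offers a vinyl group: C7 carries the aryl ring, and C5 is a bare methylene end. The cyano group stands meta to the attachment of the vinyl group on that aryl ring. The product drawn is `N#Cc1cccc([C@H:7]2[C@@H:6]3C(=O)O[C@@H:8]([CH:2]=[CH:1]3)[CH2:5]2)c1`. Two bonds form, C6-C7 and C8-C5. C1-C2 rises to a double bond, and C7-C5 drops to a single bond.

As drawn, from left to right, this step is a Diels-Alder reaction of a 2-pyrone with an alkene.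

The forecaster reasoned that neither partner would be strongly polarized toward the other, and it concluded that the path should run in a single stage through one transition state. The forecaster judged the height of the barrier from that same reasoning. The forecaster argued that the aryl-bearing C7 would delay bonding to keep its conjugation. It mistook C8 for the more nucleophilic diene terminus, which in this pyrone is C6, and it expected C8 to pair with the terminal C5. C8-C5 should therefore change before C6-C7 along the path. The transition state should sit near the middle of the path.

Turning to the calculation, the level is B3LYP-D3(BJ)/def2-SVP in the gas phase and the energies are given in electronic energy, unless something else is named; a barrier is counted from the complex of the two partners. Charges are IAO charges and bond orders are Wiberg bond orders in the IAO basis.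

The atoms to watch along the path are C8 and C5 on the one side and C6 and C7 on the other. 26% into the stretch of the path in which the bonds change, the electronic energy at B3LYP-D3(BJ)/def2-SVP in the gas phase stands at 18.6 kcal/mol above the complex of the two partners; C6-C7 is 2.60 Å long (bond order 0.12), C8-C5 is 2.25 Å long (0.22).

Where along the path does the transition state lie? The transition state comes at 43% of the stretch of the path in which the bonds change. The blind forecast that the transition state would be central does not hold: judged by how far the bond changes have come, the transition state is early.

How high is that saddle point? The calculation gives a barrier of 25.7 kcal/mol in electronic energy above the complex of the two partners at ωB97M-V/def2-TZVP//B3LYP-D3(BJ)/def2-SVP in the gas phase. The path itself has a barrier of 22.9 kcal/mol in electronic energy above the complex of the two partners at B3LYP-D3(BJ)/def2-SVP in the gas phase. The blind forecast of 25.0 kcal/mol for the barrier in electronic energy above the complex of the two partners at B3LYP-D3(BJ)/def2-SVP in the gas phase was 2.1 kcal/mol too high.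

And do the two new bonds change together or one after the other? The blind forecast that C8-C5 would change before C6-C7 along the path holds: along the path C6-C7 lags behind C8-C5. C8-C5 reaches half of its change at 42% of the stretch of the path in which the bonds change, and C6-C7 reaches half of its change at 61% of that stretch. As for the form of the path as a whole, the blind forecast that the path would run in one stage holds: along the path the bonds change in one stage.

Beyond the saddle point, C6-C7 and C8-C5 remain the bonds to look at. 98% into the stretch of the path in which the bonds change, the electronic energy at B3LYP-D3(BJ)/def2-SVP in the gas phase stands at 6.2 kcal/mol below the complex of the two partners; C6-C7 is 1.77 Å long (bond order 0.83), C8-C5 is 1.55 Å long (0.96). At 98% of that stretch the path is not yet at its end: the energy there lies 7.7 kcal/mol above the minimum at the product end of the path. The step as a whole has a reaction energy of -13.9 kcal/mol in electronic energy between the minima at the two ends of the path at B3LYP-D3(BJ)/def2-SVP in the gas phase. This step's reaction energy is better taken from ωB97M-V/def2-TZVP, which on the same geometries gives -21.3 kcal/mol.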